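The forecaster's first thought came on seeing this drawing: `c1ccc(cc1)-c1cn(-c2cc(cc(Cl)c2)Cl)nc1-c1[cH:1][cH:9][c:8]2c(c1)NC(=O)CO2.[CH3:2]>>C1=C([CH:1][C@@H:9]([C:8]2OCC(NC1=2)=O)[CH3:2])c1c(-c2ccccc2)cn(-c2cc(cc(Cl)c2)Cl)n1`. The change drawn is an attack of a small carbon radical at a carbon of a six-membered aromatic ring. The forecaster thought of the methyl radical attacking C9 and of a ring radical forming there.

I read the drawing for myself. C2 is the methyl carbon. C9 bears hydrogen and is bonded to C8 and C1. C8 bears the ring oxygen. One bond forms, C9-C2. In the product C9 bears the methyl group and its hydrogen. There, C9-C1 and C8-C9 are drawn as single bonds.

Now the forecaster's line. The forecaster reasoned that the new carbon-carbon sigma bond would more than pay for the cost to the ring. The forecaster concluded that the step should be exothermic. It reasoned that the transition state should be early and reactant-like. The forecaster judged that the small, nearly neutral methyl radical would meet a barrier close to that of addition to plain benzene. It expected the unpaired electron to spread over C8, C1 and the ring carbon para to C9. The forecaster thought the oxygen on C8 would give some stabilisation through its lone pair. To the forecaster, the carbons bearing nitrogen and the pyrazole were nodal positions, so neither group should conjugate directly with the radical. The forecaster also expected dispersion attraction between the large substrate and the incoming methyl to trim the barrier a little. The forecaster concluded that the barrier would sit slightly below that of benzene. It expected the forming C9-C2 bond to remain long at the saddle point, with C9 only beginning to pyramidalise.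

Now I need an energy. Values are gas-phase electronic energy, measured from the isolated molecules. Behind energies and geometries stands OrbMol v2 (a neural network potential).

How high is the climb? The calculation shows an 8.4 kcal/mol barrier. The blind guess of 7.0 kcal/mol for the barrier lay 1.4 kcal/mol too low. One starting conformer lies behind the barrier.

I commit to that height and turn to the two sides. Next comes a reaction energy of -17.1 kcal/mol, between the separate, relaxed molecules of both sides.

Now the geometry around C9. I begin with the ring bonds, C9-C1 measuring 1.39 Å at the path's start and C8-C9 measuring 1.38 Å at the reactant end of the path. Next I set beside them C9-C1 measuring 1.41 Å in the transition state and C8-C9 measuring 1.41 Å in the transition structure. The third picture has C9-C1 at 1.50 Å at the product end and C8-C9 measuring 1.49 Å at the path's product end. The new bond in that picture stands with C9-C2 measuring 1.54 Å at the end of the path.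

One distance remains to place. The optimised structure shows C9-C2 measuring 2.18 Å at the saddle point. The forecast of 2.30 Å for C9-C2 came out 0.12 Å too long. The potential was trained to match ωB97M-V/def2-TZVPD. A shift fitted to DFT on steps of this kind raised the energy of the separated reactants by four tenths of a kcal/mol.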